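`Clc1ccc(/[CH:5]=[S+:7]/[O-:3])cc1.C[C:1]#[C:6]CO`

Notes to self. The ring to keep in view has five atoms: C5, S7 and O3 from one molecule, C1 and C6 from the other. As drawn, the whole reaction is `Clc1ccc(/[CH:5]=[S+:7]/[O-:3])cc1.C[C:1]#[C:6]CO>>C[C:1]1=[C:6](CO)[O:3][S:7][C@@H:5]1c1ccc(Cl)cc1`.

Take the molecules one at a time. The first is `[O-:3]/[S+:7]=[CH:5]/c1ccc(Cl)cc1`. Its three reacting atoms form a chain: C5 is double-bonded to S7, and S7 carries O3. S7 has a formal plus charge and O3 a formal minus charge. C5 bears one hydrogen and a para-chlorophenyl group, and that aryl group is drawn trans to O3 across the C5-S7 double bond. The second molecule is `C[C:1]#[C:6]CO`, with a triple bond between C1 and C6. C1 bears a methyl group and C6 a hydroxymethyl group, so each end of the triple bond has one substituent and neither end has a hydrogen.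

Now the bonds. C5 joins C1 in a new bond, and O3 joins C6 in a new bond. C5-S7 drops to a single bond, and C1-C6 drops from a triple to a double bond. O3-S7 is drawn as a single bond on both sides of the arrow.

The product is `C[C:1]1=[C:6](CO)[O:3][S:7][C@@H:5]1c1ccc(Cl)cc1`, a neutral five-membered ring with oxygen and sulfur as neighbours. Going round it: C5, S7, O3, C6, C1, and back to C5. The methyl group stays on C1, which is now bonded to C5. The hydroxymethyl group stays on C6, which is now bonded to O3. These two groups sit at the ends of the ring's carbon-carbon double bond. C5 keeps its hydrogen and its para-chlorophenyl group and is drawn as a stereocentre, bonded to S7 and C1 in the ring. S7 ends up with two single bonds, to O3 and C5, and the formal charges are gone.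

39 reactions that we have computed ourselves make up a card of this reaction's class: each, as drawn, a 1,3-dipolar cycloaddition of a sulfine (a thiocarbonyl oxide) to an alkyne, each with a path that joins its two ends; all of them pair a thiocarbonyl S-oxide with a disubstituted alkyne, and vary in the group trans to the oxygen on the thiocarbonyl S-oxide's hydrogen-bearing carbon and in the group on the triple bond across from the methyl group; this reaction, of which the same holds, is not among them. A barrier counts from the separated molecules; all energies are electronic, at ωB97M-V/def2-TZVP//B3LYP-D3(BJ)/def2-SVP in the gas phase. The card's median barrier, 21.2 kcal/mol, serves as the estimate for this reaction; eight of ten of the card's barriers lie between 17.9 kcal/mol and 24.1 kcal/mol. How far such an estimate carries, the members show: left out in turn and given the median of the others, they are missed by 2.0 kcal/mol on the mean; for 49% of them the estimate lies within two kcal/mol. This reaction's calculated barrier is 15.4 kcal/mol. That lies under the lower end of the span of the card's middle eight tenths. At 5.8 kcal/mol too high, the estimate's miss is larger than the card's mean error of 2.0 kcal/mol. At the saddle point, for C5-C1 the card's middle eight tenths run from 2.16 Å to 2.31 Å; the median of all, 2.28 Å, is the estimate; the calculated length, 2.13 Å, lies 0.15 Å from it; for O3-C6 the card's middle eight tenths run from 2.09 Å to 2.28 Å; the median of all, 2.20 Å, is the estimate; the calculated length, 2.25 Å, lies 0.05 Å from it. The estimate has the two forming bonds the wrong way round: it makes C5-C1 the longer, the calculation O3-C6. The saddle point is early, judged by how far the bond changes have come.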